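Notes for later, starting at the reactant end of the path: two partners, and the new bonds are still to come. The step as drawn: `C/[CH:8]=[N+:9](/C)[O-:2].O=C1OC[CH:7]=[CH:3]1>>C[C@H:8]1[N:9](C)[O:2][C@H:7]2COC(=O)[C@@H:3]12`.

As drawn, from left to right, this step is a 1,3-dipolar cycloaddition of a nitrone to an alkene.

The nitrone is `C/[CH:8]=[N+:9](/C)[O-:2]`. C8 carries a methyl group and one hydrogen and is double-bonded to N9. N9 carries the other methyl group and the positive formal charge; O2, bonded to N9, carries the negative one.

The alkene is `O=C1OC[CH:7]=[CH:3]1`. Its ring has five members and holds the ester group. C3 is bonded to the carbonyl carbon, C7 is bonded to the methylene carbon, and C3-C7 is the double bond.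

Reading across the arrow, two bonds form: C8-C3 and O2-C7. C8-N9 drops to a single bond. C3-C7 drops to a single bond. The new ring runs through C8, N9, O2, C7 and C3, and it shares C3-C7 with the ring of the alkene. This path goes through the exo transition state, with the rest of the alkene's ring, the ring that holds C3 and C7, pointing away from N9. Things to pin down on the way: where that transition state lies and how high it stands.

Conventions, once: unless something else is named, barriers are counted from the complex of the two partners and given in electronic energy, in the gas phase, at B3LYP-D3(BJ)/def2-SVP. For the bonds, the bond orders are of Wiberg's kind, in the IAO basis.

Look at C8 and C3, and at O2 and C7: what do the two distances and the energy stand at on the climb? In the calculation, once 25% of the stretch of the path in which the bonds change lies behind, the electronic energy at B3LYP-D3(BJ)/def2-SVP in the gas phase has come to 7.9 kcal/mol above the complex of the two partners; C8-C3 measures 2.65 Å (bond order 0.09), O2-C7 measures 2.29 Å (0.14).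

Where does the transition state lie? The transition state comes at 57% of the stretch of the path in which the bonds change.

And how far have the bond changes come there? Judged by how far the bond changes have come at the transition state, 42% on average (under 40% early, over 60% late), the transition state is central; the per cent of the stretch says where it lies on the way, which is another measure.

How high is that transition state? The calculation gives a 15.3 kcal/mol barrier at B3LYP-D3(BJ)/def2-SVP in the gas phase, in electronic energy, above the complex of the two partners. Beside it stands an 18.0 kcal/mol barrier at ωB97M-V/def2-TZVP//B3LYP-D3(BJ)/def2-SVP in the gas phase, in electronic energy, above the complex of the two partners.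

Along the path the bonds change in one stage.

What do C8-C3 and O2-C7 stand at on the other side of the transition state? On the computed path, once 74% of the stretch of the path in which the bonds change lies behind, the electronic energy at B3LYP-D3(BJ)/def2-SVP in the gas phase has come to 10.5 kcal/mol above the complex of the two partners; C8-C3 measures 2.02 Å (bond order 0.61), O2-C7 measures 1.77 Å (0.66).

From the point at 74% of that stretch the energy has 25.4 kcal/mol yet to fall to the minimum at the product end of the path. The step comes out at a -14.9 kcal/mol reaction energy at B3LYP-D3(BJ)/def2-SVP in the gas phase, in electronic energy, between the minima at the two ends of the path.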